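`c1c2c(c(OC)cc1C)sc(c2)-c1c2c(n(c1)C[C@@H]1C[CH2:5][N:2]([C:1]([CH2:6]C)=[O:4])[CH2:3]1)ncnc2N`

Start at the methoxy group on the benzene ring of the benzothiophene, a ring that also carries a methyl group. The thiophene ring links through its carbon beside sulfur to a pyrrolopyrimidine, whose pyrimidine ring holds an amino group and whose pyrrole nitrogen carries a methylene bridge. That bridge reaches a pyrrolidine ring, with C3 beside the substituted ring carbon and C5 further round. Between them sits N2, bearing a propanoyl group through C1, which holds O4 and C6. The step is a turn around the carbon-nitrogen bond of a tertiary amide. The side of O4 is held by C3 in the form it leaves and by C5 in the form it reaches. A neural network potential named OrbMol v2 provided both energies and geometries.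

The forecaster saw a note on the starting form, the drawing and the kind of step, and no number. Turning about C1-N2 had to break the overlap of the lone pair on N2 with the carbonyl, the forecaster reasoned, leaving N2 pyramidalised and C1-N2 relaxed towards a single bond at the saddle. The five-membered ring tied C3 and C5 back and kept N2 nearly flat, which made it a good donor and argued for a fairly high barrier. Against that, the gas phase offered nothing to steady the polar ground state, and the ethyl group on C1 strained the planar form a little. The forms differed only in which ring methylene lay beside O4 and which beside C6, and the large substituent seemed too remote to count for much. That left a faint dipole or folding effect, and with C3 marginally less comfortable near C6, the forecaster placed the end a touch above the start.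

Numbers mean gas-phase electronic energy, counted from the starting minimum, except where stated. The rotation costs a climb of 18.1 kcal/mol in electronic energy to the saddle point. The path began from a single starting conformer. The guess for the barrier in electronic energy, 17.0 kcal/mol, was 1.1 kcal/mol too low. The step also carries a free energy barrier of 18.0 kcal/mol at 298 K and one atmosphere (low modes after Grimme). Also on the books is a return barrier of 16.2 kcal/mol in electronic energy. The step ends 1.9 kcal/mol above its start in electronic energy. The guess for the end minus the start in electronic energy, 0.2 kcal/mol, was 1.7 kcal/mol too low. In free energy at 298 K the end lies at 2.0 kcal/mol against the start.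

Now the geometry. C1-N2 goes from 1.36 Å in the form it leaves to 1.44 Å at the saddle and to 1.36 Å in the form it reaches. For the axis at the saddle point the guess stood at 1.45 Å, 0.01 Å too long. In the form it leaves the angle sum at N2 is 359°, at the transition state about 330°, in the form it reaches 360°. In the form it leaves the torsion angle O4-C1-N2-C5 is about -175°, at the transition state 56°, in the form it reaches about 0°. In the form it leaves the torsion O4-C1-N2-C3 is about -5°, at the transition state -62°, in the form it reaches about 180°. At the saddle point C3 and C5 straddle the carbonyl plane and lean toward O4. C1-O4 passes from 1.22 Å in the form it leaves to 1.20 Å at the saddle and to 1.22 Å in the form it reaches. OrbMol v2 was built to copy ωB97M-V in def2-TZVPD. C1-C6 moves from 1.52 Å through 1.50 Å in the transition structure to 1.52 Å. Just one of the two ways over the top was calculated.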